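Notes to self, this step: `Fc1c(F)c(F)c([C:5]#[CH:9])c(F)c1F.C[B:7](Cl)[Cl:3]>>C[B:7](Cl)/[CH:9]=[C:5](/c1c(F)c(F)c(F)c(F)c1F)[Cl:3]`. C5 carries the pentafluorophenyl ring, and C9, at the other end of the triple bond, carries one hydrogen. B7 carries a methyl group and two chlorines, and Cl3 is one of those chlorines. Partner A is `[CH:9]#[C:5]c1c(F)c(F)c(F)c(F)c1F`, which bears C5 and C9, and partner B is `C[B:7](Cl)[Cl:3]`, which bears Cl3 and B7. As drawn, from left to right, this step is a haloboration of an alkyne, boron and the halogen adding to one side over four centres.

Reading the drawing: C9-B7 forms, C5-Cl3 forms, and B7-Cl3 breaks, so one chlorine moves from boron to the ring-bearing carbon, and boron ends up on the terminal carbon. Open questions. Does C9-B7 run ahead of C5-Cl3, or do the two go in step? How far has the bond being lost come by the saddle point? Which partner gives up electrons? How high is the barrier, and where does the step end?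

Geometry comes next. Partner B has a B7-Cl3 distance of 1.77 Å at the reactant end of the path. The saddle point, with a single imaginary frequency of 260i cm-1, has C9-B7 at 1.65 Å and C5-Cl3 at 2.45 Å and B7-Cl3 at 2.02 Å at the transition state. The product has a C9-B7 distance of 1.56 Å at the product end of the path and a C5-Cl3 distance of 1.75 Å. What moves in that mode? Of the stretching of the three forming and breaking bonds in the imaginary mode, C5-Cl3 makes up 77%.

Now the progress of each bond. The bond orders are of Wiberg's kind, in the IAO basis and the charges are IAO charges, at B3LYP-D3(BJ)/def2-SVP. C9-B7 has covered 73% of the way to its product bond order at the transition state, and C5-Cl3 has covered 25% of the way to its product bond order. B7-Cl3 has covered 40% of the way to its product bond order. At the transition state, C9-B7 is further along than C5-Cl3. The three forming and breaking bonds have made 46% of their change in bond order on average at the transition state, and this is a central transition state.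

Back to the electrons. On the frontier orbitals, the gap from the HOMO of partner A to the LUMO of partner B at B3LYP-D3(BJ)/def2-SVP, 6.0 eV, is smaller than the gap from the HOMO of partner B to the LUMO of partner A at B3LYP-D3(BJ)/def2-SVP, 6.6 eV. In the computed structure, partner A has given up 0.34 e of charge at the transition state, and partner B has taken up 0.34 e of charge at the transition state. Atom by atom, the ring-bearing carbon is the one to look at: the calculation pairs C5 with a charge of -0.03 e at the reactant end of the path with C5 with a charge of 0.16 e at the transition state. For the migrating chlorine, the pair is Cl3 with a charge of -0.08 e at the reactant end of the path and Cl3 with a charge of -0.21 e at the transition state.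

Now the climb. What follows is electronic energy at ωB97M-V/def2-TZVP on geometries from B3LYP-D3(BJ)/def2-SVP in the gas phase, with each barrier counted from the separated molecules, wherever nothing else is named. The calculation gives a barrier that comes to 16.7 kcal/mol in electronic energy above the separated molecules at ωB97M-V/def2-TZVP//B3LYP-D3(BJ)/def2-SVP in the gas phase. The computed balance of the whole step is a -14.2 kcal/mol reaction energy in electronic energy between the separate, relaxed molecules of the two sides at ωB97M-V/def2-TZVP//B3LYP-D3(BJ)/def2-SVP in the gas phase.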